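A: How much does the barrier of this step differ from one level of theory to another?

B: Let us start with the structures and take it slowly. Here is the step as drawn: `C[N:3]=[C:2]=[N:6]c1cccc(F)c1.[O:9]=[CH:5][OH:4]>>C/[N:3]=[C:2](/[NH:6]c1cccc(F)c1)[O:9][CH:5]=[O:4]`

On the left, C2 is the middle carbon of a chain of three atoms, doubly bonded to N3 and to N6. N3 carries a methyl group, and N6 carries a phenyl ring with a fluorine atom at the meta position. In the other partner, C5 carries a single hydrogen, is doubly bonded to O9 and singly bonded to O4, and O4 carries H4.

Now read across the arrow. The N6-H4 bond and the C2-O9 bond are new, and O4-H4 is lost. N6-C2 drops to a single bond, O9-C5 drops to a single bond, and C5-O4 rises to a double bond. The step drawn here, read from left to right, is an addition of a carboxylic acid to a carbodiimide over a ring of six, giving the O-acylisourea.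

The saddle point and the minima on both sides were optimised at B3LYP-D3(BJ)/def2-SVP in the gas phase. The other three levels, B3LYP/def2-SVP, M06-2X/def2-TZVP and ωB97X-D/def2-SVP, are single points on those geometries. That splits your question. What does going from the geometry's own level to each of the others do to the barrier? How high is the barrier at each of them? And what becomes of the energy between the two ends of the path?

Unless something else is named, an energy here is an electronic energy at B3LYP-D3(BJ)/def2-SVP in the gas phase and a barrier is counted from the complex of the two partners. First the dispersion term. At B3LYP-D3(BJ)/def2-SVP, in electronic energy, the D3(BJ) dispersion term moves the barrier, counted from the complex of the two partners, by 0.9 kcal/mol: the two values count as about the same. Next we change both the functional and the basis set. With B3LYP-D3(BJ)/def2-SVP as the reference, M06-2X/def2-TZVP//B3LYP-D3(BJ)/def2-SVP gives a barrier, counted from the complex of the two partners, that is 2.6 kcal/mol higher, in electronic energy in the gas phase. Then comes a third functional, on the basis set we started with. With B3LYP-D3(BJ)/def2-SVP as the reference, ωB97X-D/def2-SVP//B3LYP-D3(BJ)/def2-SVP gives a barrier, counted from the complex of the two partners, that is 1.3 kcal/mol higher, in electronic energy in the gas phase.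

Now the barriers themselves, in the same order, with the geometry's own level at the head of the line. With the saddle point and the minima on both sides kept as optimised at B3LYP-D3(BJ)/def2-SVP, the barrier in electronic energy above the complex of the two partners in the gas phase comes to 15.3 kcal/mol at B3LYP-D3(BJ)/def2-SVP, 16.2 kcal/mol at B3LYP/def2-SVP, 17.9 kcal/mol at M06-2X/def2-TZVP and 16.6 kcal/mol at ωB97X-D/def2-SVP.

That leaves the two ends of the path, the complex of the partners on one side and `C/N=C(/Nc1cccc(F)c1)OC=O` on the other. For this pair of minima the calculation has a -4.9 kcal/mol reaction energy at B3LYP-D3(BJ)/def2-SVP in the gas phase, in electronic energy, between the minima at the two ends of the path, and beside it stands a -3.8 kcal/mol reaction energy at B3LYP/def2-SVP//B3LYP-D3(BJ)/def2-SVP in the gas phase, in electronic energy, between the minima at the two ends of the path. The remaining two entries are a -4.9 kcal/mol reaction energy at M06-2X/def2-TZVP//B3LYP-D3(BJ)/def2-SVP in the gas phase, in electronic energy, between the minima at the two ends of the path and a -7.6 kcal/mol reaction energy at ωB97X-D/def2-SVP//B3LYP-D3(BJ)/def2-SVP in the gas phase, in electronic energy, between the minima at the two ends of the path.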